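In `C1CC1[C:6]([CH:9]=[CH2:1])=[CH2:5].O=[N+]([O-])[CH:2]=[CH2:8]>>O=[N+]([O-])[C@H:2]1[CH2:5][C:6](C2CC2)=[CH:9][CH2:1][CH2:8]1`, two bonds have to be made, C1-C8 and C5-C2, and no bond of the drawing has to be broken outright. The step drawn here, read from left to right, is a Diels-Alder reaction. The diene `[CH2:1]=[CH:9][C:6](=[CH2:5])C1CC1` is an open chain of four carbons, C5, C6, C9 and C1, with methylene ends at C5 and C1 and a cyclopropyl group on C6. Its partner `[CH2:8]=[CH:2][N+](=O)[O-]` is nitroethene, a two-carbon unit with a methylene end at C8 and a nitro group on C2; the nitrogen of that group bears a formal positive charge and one of its oxygens a formal negative charge. In the product `O=[N+]([O-])[C@@H:2]1[CH2:8][CH2:1][CH:9]=[C:6](C2CC2)[CH2:5]1`, a substituted cyclohexene, the new bonds close a six-membered carbocycle that runs C2, C5, C6, C9, C1, C8 and back to C2. C1-C9 drops to a single bond, C6-C5 drops to a single bond, and C8-C2 drops to a single bond. C9-C6 rises to a double bond, the one double bond of the new ring. On the product side C5, C1 and C8 are ring methylene carbons, C9 carries one hydrogen, and C2 is a stereocentre, drawn with one configuration, bearing the nitro group and one hydrogen. The two levels differ in how the energy is computed, not in the structures: the geometries are those of B3LYP-D3(BJ)/def2-SVP; reaction energies are differences between the separate, relaxed molecules of the two sides; electronic energies in the gas phase are used throughout. At M06-2X/def2-TZVP this step's reaction energy is -50.3 kcal/mol; at ωB97M-V/def2-TZVP it is -52.0 kcal/mol; that is a shift of -1.7 kcal/mol. Over 4,069 counted steps of this class, the median shift is -2.7 kcal/mol, with eight of ten between -4.1 kcal/mol and -1.8 kcal/mol; among those counted, this step lies over that span. With a further step of this class in hand, the estimate of the reaction energy at ωB97M-V/def2-TZVP is the value at M06-2X/def2-TZVP less 2.7 kcal/mol, allowing 1.4 kcal/mol, as far as that span reaches from the median; it is the shift's spread that the margin measures: how near either level comes to the true value is another matter. This step by the rule: -50.3 kcal/mol less 2.7 kcal/mol comes to -53.0 kcal/mol; the value computed at ωB97M-V/def2-TZVP is -52.0 kcal/mol; the difference, 1.0 kcal/mol, is inside the margin; a step beyond the span's end nearer the median can still lie inside the margin, which is the span's longer side.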